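`COCc1cc[c:8]([N:7]=[N+:1]=[N-:9])[n:2]c1`

The azide group stands on C8, and the ring nitrogen N2 stands right beside C8 in the six-membered ring. The methoxymethyl group sits on the ring carbon opposite C8, with one ring carbon bearing hydrogen between it and N2. The reaction as drawn is `COCc1cc[c:8]([N:7]=[N+:1]=[N-:9])[n:2]c1>>COCc1cc[c:8]2[n:7][n:1][n:9][n:2]2c1`.

What does the azide bring to the ring? It brings three nitrogens in a row. N7 is bonded to C8, N1 stands in the middle with a formal positive charge, and N9 stands at the end with a formal negative charge. C8 thus has N2, N7 and a ring carbon as neighbours. N2 bears no substituent, and its two bonds go to C8 and to a ring carbon. The atoms N2, C8, N7, N1 and N9 therefore form an open row, and a bond between its two ends closes a ring.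

Which bond is new? To the right of the arrow, N9 is bonded to N2. So N2-N9 forms, and it is the one bond that forms. No bond breaks and no atom leaves, which makes reactant and product isomers. N7 still has C8 and N1 as neighbours, and N1 still has N7 and N9.

What does the product look like? It carries a five-membered ring of four nitrogens and one carbon, fused to the six-membered ring. C8 and N2 belong to both rings. N2 now has three bonds, all of them within rings. The formal charges of the azide are absent from the product as drawn.

And the methoxymethyl group? None of its bonds changes, and it stands on the same ring carbon on both sides of the arrow.

No structure was relaxed in a solvent: each number there rests on single points at the gas-phase geometries and is set against the gas phase; energies are electronic, at B3LYP-D3(BJ)/def2-SVP, the barrier counted from the minimum at the reactant end of the path; 0.5 kcal/mol or less counts as about the same. For this ring closure the calculation gives a barrier of 20.4 kcal/mol in the gas phase.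

Acetonitrile lowers the barrier by 1.5 kcal/mol in the conductor-like model and lowers it by 2.3 kcal/mol in SMD. Toluene lowers the barrier by 0.7 kcal/mol in the conductor-like model and lowers it by 1.4 kcal/mol in SMD. Acetonitrile leaves the barrier 0.8 kcal/mol below where toluene leaves it, both in the conductor-like model.

Charges are IAO charges. The labelled atoms are the ring carbon C8, the ring nitrogen N2 and the azide nitrogens N7, N1 and N9: N2-N9 forms, while C8-N7 and N1-N9 change in bond order. The labelled atoms bear 0.38 e less charge, whatever its sign, at the transition state than at the reactant end of the path. Take 100 steps computed alike whose labelled atoms bear over 0.10 e less charge, signs aside, at the transition state: acetonitrile in the conductor-like model lowers the barrier in 31 of them, leaves it about the same in 35 and raises it in 34; this step is among the 31 with the lower barrier; in SMD acetonitrile lowers this step's barrier.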